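What does the step `CC(=O)[N-:2][N+:6](C)=[CH2:9].C[C:4](C#N)=[CH2:7]>>CC(=O)[N:2]1[N:6](C)[CH2:9][CH2:7][C@:4]1(C)C#N` make of its two molecules, bond by bond?

An acetyl group sits on N2 of the azomethine imine, and N2 carries the formal negative charge. N2 is bonded to N6, which bears a methyl group and the formal positive charge and is double-bonded to the methylene carbon C9. In the alkene, C4 bears a methyl group and a cyano group and is double-bonded to the methylene carbon C7. As drawn, from left to right, this step is a 1,3-dipolar cycloaddition of an azomethine imine to an alkene.

The product side is one molecule, `CC(=O)[N:2]1[N:6](C)[CH2:9][CH2:7][C@:4]1(C)C#N`, a saturated ring of five atoms in which two nitrogens are neighbours. C9-C7 forms between the two methylene ends. N2-C4 forms between the nitrogen with the acetyl group and the carbon with the methyl and cyano groups. C9-N6 drops to a single bond. C7-C4 drops to a single bond. N2 and N6 are drawn without formal charges in the product. C4 now has four single-bonded neighbours, N2, C7, a methyl carbon and a cyano carbon, and it is drawn with one defined configuration.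

Each reaction energy is taken between the separate, relaxed molecules of the two sides; the energies are electronic, in the gas phase; both levels are run on one set of geometries, from B3LYP-D3(BJ)/def2-SVP. From B3LYP-D3(BJ)/def2-SVP to B3LYP-D3(BJ)/def2-TZVP this step's reaction energy goes from -42.2 kcal/mol to -33.9 kcal/mol: a shift of +8.3 kcal/mol. For this class (238 counted steps), the median shift is +8.8 kcal/mol, with eight of ten between +8.0 kcal/mol and +10.1 kcal/mol; among those counted, this step lies inside that span. With a further step of this class in hand, its reaction energy at B3LYP-D3(BJ)/def2-SVP plus 8.8 kcal/mol stands for the one at B3LYP-D3(BJ)/def2-TZVP, usually to within 1.3 kcal/mol, that span's farthest reach from its median; that margin is on the change of level alone. For this step the rule yields -42.2 kcal/mol plus 8.8 kcal/mol, that is -33.4 kcal/mol; the calculation at B3LYP-D3(BJ)/def2-TZVP has -33.9 kcal/mol; the two values lie 0.5 kcal/mol apart, inside the margin.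

How often such an estimate holds was counted on some computed cases of the class; for further cases it may hold less often.

B3LYP-D3(BJ)/def2-TZVP puts this step's reaction energy too high: on the same geometries ωB97M-V/def2-TZVP gives -45.3 kcal/mol.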